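Question: which bonds change in the step `COC(OC)[C:2]1=[CH:9][C@@H:5]([SiH3:8])[CH:6]=[CH:4]1>>COC(OC)[C:2]1=[CH:4][C@H:6]([SiH3:8])[CH:5]=[CH:9]1`, and what barrier does the step carry?

As drawn, C5 carries the silyl group, with Si8 as its silicon, and one hydrogen, while C6, its direct neighbour in the ring, carries one hydrogen. Next to these two atoms, C9 and C4 each carry one hydrogen, and C2, the ring atom bonded to both C9 and C4, carries the dimethoxymethyl group, a carbon with one hydrogen and two methoxy groups.

The step drawn here, read from left to right, is a [1,5]-sigmatropic shift of a silyl group around a cyclopentadiene ring.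

The reactant `COC(OC)[C:2]1=[CH:9][C@@H:5]([SiH3:8])[CH:6]=[CH:4]1` has a ring of five carbons, running C2, C9, C5, C6, C4 and back to C2. C5 is its one saturated carbon. The two double bonds, C2-C9 and C6-C4, are linked through the single bond C4-C2, and C5-C9 is a single bond. Silicon changes its carbon partner: Si8-C5 breaks and Si8-C6 forms. C5 and C6 are bonded to each other, so the silyl group ends one atom along the ring, and Si8 keeps its three hydrogens. The double bonds shift with it: C6-C4 drops to a single bond, C2-C9 drops to a single bond, C4-C2 rises to a double bond and C5-C9 rises to a double bond. The dimethoxymethyl group stays on C2, and none of its own bonds changes. The product `COC(OC)[C:2]1=[CH:4][C@H:6]([SiH3:8])[CH:5]=[CH:9]1` has C6 as its saturated carbon, bearing the silyl group and a hydrogen, and C5 now bears one hydrogen alone.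

Barriers from the reactant at its lowest located minimum, in electronic energy, in the gas phase, on geometries optimised at B3LYP-D3(BJ)/def2-SVP. +1.1 kcal/mol: by so much this step's barrier moves from M06-2X/def2-TZVP, 11.1 kcal/mol, to ωB97M-V/def2-TZVP, 12.2 kcal/mol. For that change the class's median is +1.0 kcal/mol over 212 steps computed alike; eight of ten lie between +0.7 kcal/mol and +1.1 kcal/mol; this step lies at the upper edge of that span. Add the class's median to a barrier at M06-2X/def2-TZVP: in eight of ten or more of these steps the sum lay within 0.3 kcal/mol of the barrier at ωB97M-V/def2-TZVP; on a next step of the class allow for as much. Held against this step: the sum, 12.1 kcal/mol, lies 0.1 kcal/mol from the barrier at ωB97M-V/def2-TZVP, 12.2 kcal/mol: inside the allowance.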